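Here is the step: `[Pd+:1]<-1<-2([c:5]3ccccc3/C=C3/C(NC(=O)SC3)=O)(<-[CH2:4]=[CH2:6]1)<-[P:2](c1ccccc1)(c1ccccc1)CC[P:3]2(c1ccccc1)c1ccccc1>>[Pd+:1]<-1<-23(<-[P:2](c4ccccc4)(CC[P:3]1(c1ccccc1)c1ccccc1)c1ccccc1)<-[c:5]1([CH2:4][CH2:6]3)cccc[c]12/C=C1/C(NC(SC1)=O)=O`. Start at the far end of the drawing, with the six-membered ring that holds a sulfur, a nitrogen bearing its hydrogen, two carbonyl carbons, a methylene and one further carbon. That further carbon sits between a carbonyl carbon and the methylene, and it carries a carbon-carbon double bond out of the ring. The other carbon of that double bond sits on a benzene ring, and the next ring atom along is C5, bonded directly to Pd1. We have reached the metal. Besides C5, it holds the alkene C4-C6 side-on, along with P2 and P3. Each phosphorus carries two phenyl groups, and a two-carbon chain joins them. In the starting complex Pd1 carries bis(diphenylphosphino)ethane. Energies and structures were computed with a neural network potential named OrbMol v2. Now for the atoms that move, starting from C5 on the metal and C4 at one end of the alkene. What happens here is the shift of an aryl carbon from cationic palladium to a bound alkene. As drawn, C5-C4 forms, Pd1-C4 breaks, Pd1-C5 loosens, C4-C6 drops from a double to a single bond and Pd1-C6 goes from a dative to a single bond.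

The drawing leaves some things open. Which atom stands across the metal from which? At the start C5 stands across Pd1 from P2, at the end C6 from P3, and no rearranged form was examined. Where does the alkene begin, relative to the other ligands? The alkene starts near the plane of the other ligands, so no turn from an upright form is in the barrier. What holds the benzene ring to the metal once C5 has moved? At the end the ring that moved is held side-on by Pd1, through C5 and a neighbouring carbon, drawn as two arrows.

Now the three points, beginning with the bonds in the drawing. At the top C5-C4 measures 1.99 Å; it is 2.72 Å at the outset and 1.53 Å at the finish. At the outset Pd1-C5 is 2.06 Å, at the top 2.15 Å. At the top Pd1-C4 reads 2.30 Å; it is 2.33 Å at the outset and 2.75 Å at the finish. Next comes the old alkene. C6-C4 is 1.36 Å at the outset, 1.43 Å at the top and 1.53 Å at the finish. Pd1-C6 is 2.10 Å at the top and 2.06 Å at the finish. Then the phosphorus atoms and their chelate ring. Pd1-P2 runs from 2.36 Å at the outset to 2.28 Å at the top and to 2.23 Å at the finish. Pd1-P3 runs from 2.27 Å at the outset to 2.32 Å at the top and to 2.37 Å at the finish. The angle P2-Pd1-P3 reads 86° at the top, against 85° at the outset and 88° at the finish.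

On to the energies. OrbMol v2 was fitted to ωB97M-V/def2-TZVPD; a small network taught at that level on similar steps corrected the electronic energies. One more check first: does anything sit beside the cation? The complex holds one positive charge in all, and the counterion was left out. Counting starts at the first minimum, in gas-phase electronic energy. The path runs through a saddle point 11.6 kcal/mol above the start. A single initial conformer underlies the barrier. The second minimum sits 9.3 kcal/mol below the first.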